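Two bonds have to be made and two broken, and the labels for them stand in this drawing: `[BH3-:5][NH3+:3].C[Si](C)(C)C[N:8]=[CH2:2]>>[BH2:5][NH2:3].C[Si](C)(C)C[NH:8][CH3:2]`. As drawn, from left to right, this step is a transfer of two hydrogens from an amine borane to an imine. H3-N8 and H5-C2 are the bonds to make; H3-N3 and B5-H5 are the bonds to break. In the amine borane, a single bond joins N3 and B5. Each of these atoms carries three hydrogens, and the drawing puts a formal plus charge on N3 and a formal minus charge on B5. H3 is one of the hydrogens on N3, and H5 is one of those on B5. The imine has a double bond between C2 and N8. C2 is a methylene end, and N8 also carries a methylene group linked to a silicon with three methyl groups. In the products, C2-N8 drops to a single bond, C2 is a methyl carbon and N8 bears the former H3. B5 and N3 each now bear two hydrogens, and the formal charges are gone. Measured from the separated molecules, the two barriers share one level, B3LYP-D3(BJ)/def2-SVP, which also gave geometries and harmonic frequencies; each gas counts as ideal, 1 atm, 298.15 K; in this class two molecules meet at the saddle point. To reach a free energy of activation the electronic barrier is corrected for zero-point energy, for thermal enthalpy and, through minus the temperature times its change, for entropy. This step has an electronic barrier of 5.1 kcal/mol; in free energy it stands at 14.8 kcal/mol: a correction of +9.7 kcal/mol. The entropy term alone comes to +12.0 kcal/mol: at the saddle point two molecules move as one unit, and free motion has turned into vibration. The class is counted over 84 steps: their median correction is +10.3 kcal/mol, and four in five of them fall between +9.1 kcal/mol and +11.7 kcal/mol; the step told here lies inside that range. A margin of 1.4 kcal/mol around the electronic barrier plus 10.3 kcal/mol took in at least four in five of these steps: keep it for a further step. Here: 15.4 kcal/mol by the sum, 14.8 kcal/mol by the calculation: 0.6 kcal/mol apart, inside the margin. B3LYP-D3(BJ)/def2-SVP puts this step's electronic barrier too low: on the same geometries ωB97M-V/def2-TZVP gives 13.0 kcal/mol.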